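How high is the barrier when a hydride on rhodium passes to an alkene held on the same metal? The step is drawn here: `[RhH2+:6]<-1<-2(<-[P:1](C)(C)CC[P:4]2(C)C)(<-[CH:3]([C@@H](/C=C\c2ccc(cc2)O)c2ccc(O)cc2)=[CH2:5]1)<-[OH]C>>[RhH+:6]<-1(<-[OH]C)([C@H:3]([C@@H](/C=C\c2ccc(O)cc2)c2ccc(cc2)O)[CH3:5])<-[P:1](CC[P:4]1(C)C)(C)C`. Arrows mark atoms through which ligands lend electrons to the metal, and arrows from neighbouring carbons stand for one side-on hold. A neural network potential named OrbMol v2 supplied both geometries and energies.

The ligands on Rh6 at the start include bis(dimethylphosphino)ethane and methanol. P1 and P4 are the phosphorus atoms of the chelate, and Rh6 also carries H6 and a further hydride, while C3 and C5 form the side-on alkene. What happens here is an insertion of an alkene into one rhodium-hydrogen bond of a cationic dihydride. C5 is the terminal carbon of the alkene. C3 carries a carbon with a para-hydroxyphenyl ring and an alkenyl arm that ends in a further para-hydroxyphenyl ring. In the end drawing C3 sits on Rh6 as an alkyl carbon, C5 is a methyl carbon, and the further hydride remains on Rh6. C5-H6 forms, and Rh6-H6 and Rh6-C5 pass into an agostic contact.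

Must the alkene turn before H6 can move? The alkene starts lined up with the bond from Rh6 to H6, so no turn is in the barrier. Does the end hold more than its drawing tells? At the end H6 and C5 are held by Rh6 in an agostic contact that is not drawn. What charge does the model carry, and does a counterion enter it? The system carries one positive charge in all, and the counterion was left out.

The shape can now be followed along the path. Rh6-H6 stands at 1.62 Å at the top, against 1.58 Å at the outset and 1.85 Å at the finish. At the top Rh6-C5 is 2.24 Å; it is 2.27 Å at the outset and 2.32 Å at the finish. C3-C5 is 1.37 Å at the outset, 1.42 Å at the top and 1.50 Å at the finish. Rh6-C3 is 2.16 Å at the top and 2.07 Å at the finish. Both phosphorus atoms shift as well: Rh6-P1 is 2.36 Å at the outset, 2.32 Å at the top and 2.23 Å at the finish, and Rh6-P4 is 2.31 Å at the top, against 2.26 Å at the outset and 2.36 Å at the finish. C5-H6 is 1.18 Å at the finish. No length is given for C5-H6 at the saddle point, where the method is less certain.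

The energies come last. OrbMol v2 approximates ωB97M-V/def2-TZVPD; a small network trained at that level on similar steps corrected its electronic energies. One arrangement of the ligands was computed. Barriers count from the starting minimum, in gas-phase electronic energy. The step requires a climb of 3.5 kcal/mol to the saddle point. The barrier belongs to a single initial conformer. The end lies 2.5 kcal/mol below the start, which leaves a return barrier of 6.0 kcal/mol. Zero-point energy is missing from the electronic energies, while a hydrogen moves in this step.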